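Two bonds have to break in `C[Si](C)(C)C/C=[C:7]1\[CH2:9][C:1](=O)[O:2]1>>C[Si](C)(C)CC=[C:7]=[CH2:9].O=[C:1]=[O:2]`: C9-C1 and O2-C7. On the side of what is made, C9-C7 rises to a double bond, and C1-O2 rises to a double bond as well.

What do the structures say about the atoms involved? The reactant holds a four-membered ring of C7, C9, C1 and O2. C1 also carries a carbonyl oxygen, and C7 carries a double bond out of the ring to a carbon that bears the trimethylsilylmethyl group. Opening the ring at these two bonds leaves two fragments: C1 with its two oxygens, and a chain of three carbons with C7 in the middle. That chain, with a double bond on each side of C7, is the allene `C=C=CC[Si](C)(C)C`, and the other fragment is `O=C=O`. The step drawn here, read from left to right, is a loss of carbon dioxide from a 4-alkylidene beta-lactone to an allene.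

Where do the energies come from? The saddle point of this step and the minima on both sides were optimised at B3LYP-D3(BJ)/def2-SVP, and every other level here is a single point on those geometries. Two questions stay open: how high is the barrier at each level, and how far does each level stand from the geometry's own? What follows is electronic energy at B3LYP-D3(BJ)/def2-SVP in the gas phase wherever nothing else is named, with each barrier counted from the reactant at its lowest located minimum.

How high is the barrier, then? The geometry's own level gives the step a barrier of 46.5 kcal/mol in electronic energy above the reactant at its lowest located minimum at B3LYP-D3(BJ)/def2-SVP in the gas phase. A change of basis set alone comes next, on the same structures, and the calculation yields a barrier of 45.1 kcal/mol in electronic energy above the reactant at its lowest located minimum at B3LYP-D3(BJ)/6-31G(d)//B3LYP-D3(BJ)/def2-SVP in the gas phase. The second basis set in this series brings a barrier of 42.4 kcal/mol in electronic energy above the reactant at its lowest located minimum at B3LYP-D3(BJ)/def2-TZVP//B3LYP-D3(BJ)/def2-SVP in the gas phase. The two remaining levels pair another functional with those same two basis sets. The saddle point now stands at a barrier of 53.6 kcal/mol in electronic energy above the reactant at its lowest located minimum at M06-2X/6-31G(d)//B3LYP-D3(BJ)/def2-SVP in the gas phase. With the remaining basis set, on the same geometries, the step shows a barrier of 50.9 kcal/mol in electronic energy above the reactant at its lowest located minimum at M06-2X/def2-TZVP//B3LYP-D3(BJ)/def2-SVP in the gas phase.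

What separates the two sides of the step, the reactant on one and the allene with carbon dioxide on the other? The computed answer begins with a 1.4 kcal/mol reaction energy in electronic energy between the separate, relaxed molecules of the two sides at B3LYP-D3(BJ)/def2-SVP in the gas phase. The single points with the same functional name give a 3.1 kcal/mol reaction energy in electronic energy between the separate, relaxed molecules of the two sides at B3LYP-D3(BJ)/6-31G(d)//B3LYP-D3(BJ)/def2-SVP in the gas phase and a -4.4 kcal/mol reaction energy in electronic energy between the separate, relaxed molecules of the two sides at B3LYP-D3(BJ)/def2-TZVP//B3LYP-D3(BJ)/def2-SVP in the gas phase. The other pair of levels brings a 6.4 kcal/mol reaction energy in electronic energy between the separate, relaxed molecules of the two sides at M06-2X/6-31G(d)//B3LYP-D3(BJ)/def2-SVP in the gas phase and a 0.2 kcal/mol reaction energy in electronic energy between the separate, relaxed molecules of the two sides at M06-2X/def2-TZVP//B3LYP-D3(BJ)/def2-SVP in the gas phase.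

How far, then, does each single point stand from the level of the geometry? Taking the levels in the same order as the barriers above, going from B3LYP-D3(BJ)/def2-SVP to B3LYP-D3(BJ)/6-31G(d)//B3LYP-D3(BJ)/def2-SVP, in electronic energy in the gas phase, lowers the barrier, counted from the reactant at its lowest located minimum, by 1.4 kcal/mol. Next in that order, going from B3LYP-D3(BJ)/def2-SVP to B3LYP-D3(BJ)/def2-TZVP//B3LYP-D3(BJ)/def2-SVP, in electronic energy in the gas phase, lowers the barrier, counted from the reactant at its lowest located minimum, by 4.1 kcal/mol. Turning to the other pair, going from B3LYP-D3(BJ)/def2-SVP to M06-2X/6-31G(d)//B3LYP-D3(BJ)/def2-SVP, in electronic energy in the gas phase, raises the barrier, counted from the reactant at its lowest located minimum, by 7.1 kcal/mol. Finally, going from B3LYP-D3(BJ)/def2-SVP to M06-2X/def2-TZVP//B3LYP-D3(BJ)/def2-SVP, in electronic energy in the gas phase, raises the barrier, counted from the reactant at its lowest located minimum, by 4.4 kcal/mol.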